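Let us begin with the two partners as we draw them, `N#C[C:4]1=[CH:7]C[CH:8]=[CH:1]1` and `O=[N+]([O-])[C:5]#[C:6]C(F)(F)F`. The five-membered ring carries a cyano group on C4. C4 takes on no new bond, but it is bonded to C7, one of the two ring atoms that do. The other such ring atom is C8, and C7 and C8 both sit next to the ring's methylene carbon. The alkyne carries a nitro group on C5 and a trifluoromethyl group on C6, directly on the atoms that bond to the ring.

Now we write the whole step for this member: `N#C[C:4]1=[CH:7]C[CH:8]=[CH:1]1.O=[N+]([O-])[C:5]#[C:6]C(F)(F)F>>N#C[C:4]1=[CH:1][C@@H:8]2C[C@H:7]1[C:5]([N+](=O)[O-])=[C:6]2C(F)(F)F`. Two new bonds form, C7-C5 and C8-C6, and the reacting atoms make a ring of six atoms at the transition state. Within the five-membered ring, C4-C1 rises to a double bond, and C7-C4 and C1-C8 drop to single bonds, while in the alkyne C5-C6 drops from a triple to a double bond. The second member differs in one group: `C[C:4]1=[CH:7]C[CH:8]=[CH:1]1.O=[N+]([O-])[C:5]#[C:6]C(F)(F)F>>C[C:4]1=[CH:1][C@H:8]2C[C@@H:7]1[C:5]([N+](=O)[O-])=[C:6]2C(F)(F)F`, with a methyl group on C4 in place of the cyano group. The change sits next to a reacting atom, and the alkyne stays as it was.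

What should this one group do to the barrier? The forecaster reasoned that the alkyne would be a strongly electron-poor partner. It reasoned that the barrier would depend on how readily charge would flow from the ring into the alkyne. The forecaster expected a methyl group on C4 to raise the ring's occupied level somewhat. It expected a cyano group to pull density out of the ring and make it a poorer partner for the alkyne. The forecaster concluded that the methyl member should have the lower barrier, and it guessed how wide the gap would be.

What follows is electronic energy at ωB97M-V/def2-TZVP on geometries from B3LYP-D3(BJ)/def2-SVP in the gas phase, with each barrier counted from the separated molecules, wherever nothing else is named. On the direction of the effect, the blind forecast that the methyl member would have the lower barrier holds: the barrier in electronic energy above the separated molecules at ωB97M-V/def2-TZVP//B3LYP-D3(BJ)/def2-SVP in the gas phase for the cyano member, 6.7 kcal/mol, is higher than that for the methyl member, 2.2 kcal/mol. The blind forecast of 3.0 kcal/mol for the gap by which the methyl member would lie below the other, both barriers taken in electronic energy above the separated molecules at ωB97M-V/def2-TZVP//B3LYP-D3(BJ)/def2-SVP in the gas phase, came out 1.5 kcal/mol too small, which counts as a hit. In the calculation, the barrier in electronic energy above the separated molecules at ωB97M-V/def2-TZVP//B3LYP-D3(BJ)/def2-SVP in the gas phase of the cyano member lies 4.5 kcal/mol above that of the methyl member.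

Now we go to the two transition states and take the bonds one at a time. C7 is bonded to C4, the atom that carries the group. The bond to ask about next is C7-C5. C7-C5 at the transition state of the cyano member, 2.32 Å, is shorter than that bond at the transition state of the methyl member, 2.36 Å. Within the cyano member, C7-C5 at the transition state of the cyano member, 2.32 Å, and C8-C6, 2.34 Å, are about the same. Within the methyl member, C7-C5 at the transition state of the methyl member, 2.36 Å, is longer than C8-C6, 2.32 Å.

We turn now to C8-C6 and to how far each new bond has come. By bond order is meant the Wiberg bond order in the IAO basis, at B3LYP-D3(BJ)/def2-SVP. The two members are about the same in the C8-C6 distance and the mean share of their change in bond order that the two forming bonds have made, all at the transition state. For each member's own pair of bonds, at the transition state of the cyano member, C8-C6 and C7-C5 are about equally far along, and at the transition state of the methyl member, C8-C6 and C7-C5 are about equally far along. How evenly do the two new bonds change? The synchronicity at the transition state of the cyano member, 0.98, is larger than that at the transition state of the methyl member, 0.90. And where on the path do we stand? The transition state is early in both members.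

Where does the step end? The reaction energy in electronic energy between the separate, relaxed molecules of the two sides at ωB97M-V/def2-TZVP//B3LYP-D3(BJ)/def2-SVP in the gas phase for the methyl member, -60.8 kcal/mol, is lower than that for the cyano member, -56.5 kcal/mol. To finish, a second pair of barriers goes on the board: the barrier in electronic energy above the separated molecules at B3LYP-D3(BJ)/def2-SVP in the gas phase for the methyl member, -3.5 kcal/mol, is lower than that for the cyano member, 1.5 kcal/mol.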